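Bonds to make and break, by atom label, read off `[N-:8]=[N+:4]=[O:6].COc1cccc(C[C:7]#[CH:5])c1>>COc1cccc(C[c:7]2[o:6][n:4][n:8][cH:5]2)c1`: O6-C7 and N8-C5 form, and no bond breaks outright. The step drawn here, read from left to right, is a 1,3-dipolar cycloaddition of nitrous oxide to an alkyne. Nitrous oxide is an open chain of three atoms, N8 joined to N4 and N4 joined to O6, with the negative formal charge on N8 and the positive one on N4. The partner is `[CH:5]#[C:7]Cc1cccc(OC)c1`, a terminal alkyne: C5 bears the hydrogen, and C7 bears a methylene group. That methylene group links the alkyne to a benzene ring, and a methoxy group stands meta to it on that ring. The product `COc1cccc(C[c:7]2[cH:5][n:8][n:4][o:6]2)c1` has a new ring of five atoms, in which O6-N4 and N4-N8, both drawn double in nitrous oxide, and C7-C5, the triple bond of the alkyne, are ring bonds. In the product the methylene group stands on C7, next to O6, and the hydrogen stands on C5, next to N8. The formal charges of nitrous oxide are gone from the drawing of the product. Every barrier is taken from the separated molecules; the level is B3LYP-D3(BJ)/def2-SVP throughout, and the kind of energy is electronic; the structures are the gas-phase ones throughout, and a solvent model is laid on them in single-point calculations. For this step the calculation gives a barrier of 22.7 kcal/mol in the gas phase and of 24.1 kcal/mol in a conductor-like polarizable continuum model of acetonitrile: a change of +1.4 kcal/mol. Among the steps counted for the class, 99 in all, the median shift of the barrier is +1.7 kcal/mol; eight of ten lie between +1.3 kcal/mol and +2.3 kcal/mol; this step belongs to those counted and lies within that span. Where a further step of this class comes in, to get the barrier in the conductor-like model of acetonitrile, add 1.7 kcal/mol to the one in the gas phase, the margin being 0.6 kcal/mol, the farthest that the span runs from its median; the margin takes up the spread of the shift: how near a continuum model comes to a real solvent is another matter. With this step's own numbers the rule reads 22.7 kcal/mol plus 1.7 kcal/mol, or 24.4 kcal/mol, while the conductor-like model of acetonitrile gives 24.1 kcal/mol; the two lie 0.3 kcal/mol apart, inside the margin; the barrier in the gas phase, left as it is, lies 1.4 kcal/mol from the value computed in the conductor-like model of acetonitrile.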